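What happens, bond by bond, when `FC(F)(F)[C:2]1=[C:6](c2ccco2)[C@H:3]2CC[C@@H:5]1[C:4]2=[O:8]>>[O+:8]#[C-:4].FC(F)(F)[C:2]1=[CH:5]CC[CH:3]=[C:6]1c1ccco1` runs from left to right?

Let us take this slowly and begin with what the drawing itself demands. Two bonds have to break, C3-C4 and C5-C4, and no pair of atoms that was apart in the reactant ends up bonded. Both of these bonds run to C4, which carries O8, and C4 leaves with O8 as carbon monoxide, the small molecule on the right of the arrow. Now read the skeleton on the left. C4 spans C3 and C5 as a bridge of one atom, and two methylene carbons link C3 and C5 on another route. C3 is also bonded to C6, C5 is also bonded to C2, and C2 and C6 share the double bond of that structure. C2 bears the trifluoromethyl group and C6 bears the furan ring. The double bonds have to move as well: C3-C6 rises to a double bond, C2-C5 rises to a double bond, C6-C2 drops to a single bond, and C4-O8 rises to a triple bond. On the right stands a six-membered ring with two carbon-carbon double bonds, and the trifluoromethyl group and the furan ring sit on neighbouring carbons of it.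

As drawn, from left to right, this step is a cheletropic loss of carbon monoxide from a cyclic ketone to a diene.

For all that comes, the level is B3LYP-D3(BJ)/def2-SVP in the gas phase, the energies are given in electronic energy and a barrier is counted from the minimum at the reactant end of the path, unless something else is named. Alongside that, the charges are IAO charges and the bond orders are of Wiberg's kind, in the IAO basis.

Now walk along the path, with your eye on the two bonds to C4, C3-C4 and C5-C4. Once 2% of the stretch of the path in which the bonds change lies behind, the electronic energy at B3LYP-D3(BJ)/def2-SVP in the gas phase has come to 9.5 kcal/mol above the minimum at the reactant end of the path; C3-C4 measures 1.62 Å (bond order 0.86), C5-C4 measures 1.63 Å (0.85).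

Where does the transition state lie? The transition state lies at 50% of the stretch of the path in which the bonds change. What do C3-C4 and C5-C4 measure there? Once 50% of the stretch of the path in which the bonds change lies behind, the electronic energy at B3LYP-D3(BJ)/def2-SVP in the gas phase has come to 36.6 kcal/mol above the minimum at the reactant end of the path; C3-C4 measures 2.10 Å (bond order 0.40), C5-C4 measures 2.14 Å (0.37).

How high does that transition state stand? The calculation finds a 36.6 kcal/mol barrier above the minimum at the reactant end of the path, in electronic energy at B3LYP-D3(BJ)/def2-SVP in the gas phase. Beside it stands a 39.3 kcal/mol barrier above the minimum at the reactant end of the path, in electronic energy at ωB97M-V/def2-TZVP//B3LYP-D3(BJ)/def2-SVP in the gas phase.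

How far have C3-C4 and C5-C4 come by then? Early or late is judged here by the bond orders: on average the two breaking bonds have come 58% of their way at the transition state (early under 40%, late over 60%), which makes it central; the place on the way, in per cent of the stretch, is a second measure. The path has a single stage.

Past that point, keep your eye on C3-C4 and C5-C4, the two bonds that hold C4. Once 98% of the stretch of the path in which the bonds change lies behind, the electronic energy at B3LYP-D3(BJ)/def2-SVP in the gas phase has come to 22.9 kcal/mol above the minimum at the reactant end of the path; C3-C4 measures 2.61 Å (bond order 0.06), C5-C4 measures 2.67 Å (0.04). From the point at 98% of that stretch the energy has 12.7 kcal/mol yet to fall to the minimum at the product end of the path. The calculation gives a 10.2 kcal/mol reaction energy between the minima at the two ends of the path, in electronic energy at B3LYP-D3(BJ)/def2-SVP in the gas phase.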